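`Clc1ncnc2c1ncn2[C@@H]1C[C@H]2C[C@@H]1[C:7](=[O:5])C2.[IrH+:1]<-1<-2<-3<-4<-5(<-[cH]6[cH]1[cH]4[cH]2[cH-]63)[N:6](CC[NH2:4]5)S(=O)(=O)C`

The organic partner is a norbornanone, a bridged bicyclic ketone with carbonyl carbon C7 and oxygen O5, and a chloropurine is bound through a ring nitrogen to the ring carbon beside the bridgehead that holds C7. Here are the norbornanone and the iridium hydride complex, start and end: `Clc1ncnc2c1ncn2[C@@H]1C[C@H]2C[C@@H]1[C:7](=[O:5])C2.[IrH+:1]<-1<-2<-3<-4<-5(<-[cH]6[cH]1[cH]4[cH]2[cH-]63)[N:6](CC[NH2:4]5)S(=O)(=O)C>>Clc1ncnc2c1ncn2[C@@H]1C[C@H]2C[C@@H]1[C@@H:7]([OH:5])C2.[Ir+:1]1<-2<-3<-4<-5(<-[cH-]6[cH]5[cH]2[cH]4[cH]36)[N:6](CC[NH:4]1)S(=O)(=O)C`.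

The change drawn is a transfer of two hydrogens, one from iridium and one from nitrogen, to a carbonyl group. Reading the metal comes first. At the start Ir1 carries cyclopentadienyl and a mesylated ethylenediamine. The origin of the structures and energies is a neural network potential named OrbMol v2. In the drawing N6 carries the methanesulfonyl group, N4 carries H4, an ethane link joins both nitrogens, and H1 sits on Ir1 as the hydride. The charges drawn on the metal and on its ring cancel, and the complex is neutral. The labels fix the bookkeeping. As the drawing has it, C7-H1 and O5-H4 form, and Ir1-H1 and N4-H4 break. C7 ends as an alcohol carbon, and N4 keeps one hydrogen of its own. The two molecules lie together as one complex at the start and at the end. This is one step of the cycle, from a complex taken as already formed.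

The drawing leaves several matters open. Do the hydride and the proton travel in step, or does one run ahead? How far has each hydrogen gone at the top of the barrier? What happens to the carbonyl group and to the grip of the metal on its nitrogens? And what does the passage cost in energy, and on which side of the start does the final form lie?

Take the hydride. Ir1-H1 runs from 1.60 Å in the starting form to 1.95 Å at the top of the barrier. C7-H1 runs from 1.22 Å at the top of the barrier to 1.10 Å in the final form. The hydride still bridges metal and carbon at the transition state, nearer to carbon, while the proton is on the move. The angle Ir1-H1-C7 is 148° at the top of the barrier. The proton is next. N4-H4 moves from 1.02 Å in the starting form to 1.16 Å at the top of the barrier. The saddle-point length of O5-H4 is left out, as the method fixes it less well. O5-H4 is 0.98 Å in the final form. The carbonyl group follows. In the starting form O5-C7 is 1.21 Å, at the top of the barrier 1.32 Å, in the final form 1.41 Å. The nitrogens on the metal come next. Ir1-N4 comes to 2.09 Å at the top of the barrier, against 2.14 Å in the starting form and 1.93 Å in the final form. Ir1-N6 goes from 2.09 Å through 2.04 Å at the top of the barrier to 2.02 Å.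

Last come the energies. OrbMol v2 aims to copy ωB97M-V/def2-TZVPD, and a small network taught at that level on similar steps corrected its electronic energies. Zero-point energy is missing from the electronic energies, and a hydrogen moves in this step. Counting starts at the first minimum, with gas-phase electronic energy. On that scale the step demands a climb of 25.6 kcal/mol to the saddle point. A single arrangement and conformer of the partners was followed, and a lower one may exist. Counted from the start, the final form is 6.8 kcal/mol higher. The final form then faces 18.8 kcal/mol for the reverse step.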